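`C[C@@:6]1([CH:2]=O)[CH:1]=[CH:9][CH:8]=[C:4]1c1cccnc1`

Start with the bonds to make and break, C2-C4 and C2-C6, in `C[C@@:6]1([CH:2]=O)[CH:1]=[CH:9][CH:8]=[C:4]1c1cccnc1>>C[C:6]1=[CH:1][CH:9]=[CH:8][C@:4]1(c1cccnc1)[CH:2]=O`. As drawn, from left to right, this step is a [1,5]-sigmatropic shift of an acyl group around a cyclopentadiene ring. Reactant and product are neutral isomers, so every atom on the left reappears on the right. The reactant's ring has five carbons: C6, C1, C9, C8 and C4. C6 is the one saturated ring atom and a stereocentre; it carries a methyl group and the formyl group, whose carbon is C2. The other four ring atoms make up the diene, with double bonds C9-C1 and C4-C8 linked by the single bond C8-C9. C1, C9 and C8 each carry one hydrogen. C4 carries a pyridine ring, attached through a ring carbon with one carbon between it and the ring nitrogen. C4 and C1 are the two ring neighbours of C6, and the two ends of the diene. The formyl carbon C2 ends up on C4, the end with the pyridine ring. C2-C4 forms and C2-C6 breaks. Four ring bonds change in the same step: C6-C1 rises to a double bond, C8-C9 rises to a double bond, C4-C8 drops to a single bond and C9-C1 drops to a single bond. C2 keeps its hydrogen and its double bond to oxygen throughout, and the pyridine ring has no reacting atom. New in the product is a diene over C6, C1, C9 and C8, with the methyl group on its end carbon C6, and a saturated stereocentre at C4 that bears the formyl group and the pyridine ring. B3LYP-D3(BJ)/def2-SVP, gas phase, for energies, geometries and harmonic frequencies alike; in this class one molecule passes through the saddle point, and both barriers count from the reactant at its lowest located minimum. Added here is the change in zero-point energy, the energy that a molecule's vibrations keep even at absolute zero. The barrier goes from 16.7 kcal/mol in electronic energy to 15.8 kcal/mol with zero-point energy: by -0.9 kcal/mol. 145 reactions counted for the class: a median correction of -1.0 kcal/mol, four in five between -1.5 kcal/mol and -0.8 kcal/mol. Among these reactions a correction of -1.0 kcal/mol brought the electronic barrier to the one with zero-point energy, within a margin of 0.5 kcal/mol, in at least four cases in five. What the median correction gives here, 15.7 kcal/mol, misses the computed 15.8 kcal/mol by 0.1 kcal/mol: inside the margin.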